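Which alkyne carbon ends up bonded to oxygen when these two molecules close a ring, and what barrier does each way round have?

Let us start with the drawings and take them atom by atom. One partner is `CC[C:3]#[N+:7][O-:1]`. An ethyl group sits on C3, C3 is triply bonded to N7, and N7 carries O1. Nitrogen bears a formal positive charge and oxygen a formal negative one. The other partner is `C[C:2]#[C:5]Br`. Here C2 carries a methyl group, C5 carries the bromine, and a triple bond joins C2 and C5. The reacting ends of the nitrile oxide are C3 and O1, and the two alkyne carbons bear different groups, so two ways of joining are open.

Both ways make one new carbon-carbon bond and one new carbon-oxygen bond. Call the one way the bromo-bearing carbon at carbon path: C3-C5 forms and O1-C2 forms, as in `CC[C:3]#[N+:7][O-:1].C[C:2]#[C:5]Br>>CC[c:3]1[n:7][o:1][c:2](C)[c:5]1Br`. The bromine stays on the ring carbon bonded to C3, and the methyl group lands on the ring carbon bonded to oxygen. Call the other way the bromo-bearing carbon at oxygen path: C3-C2 forms and O1-C5 forms, as in `CC[C:3]#[N+:7][O-:1].C[C:2]#[C:5]Br>>CC[c:3]1[n:7][o:1][c:5](Br)[c:2]1C`. There the two groups trade places, and the product is `CC[c:3]1[n:7][o:1][c:5](Br)[c:2]1C`. Each product is a five-membered ring made of C3, N7, O1 and the two alkyne carbons.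

What would one look for in the structures alone? The forecaster reasoned that O1 would be the electron-rich end and C3 the electron-poor end. It reasoned that O1 would seek the electron-deficient alkyne carbon. The forecaster judged that the bromine would pull density away from C5 through the sigma framework. The methyl group on C2 was thought to push density toward C5 as well. The forecaster expected that the ethyl group on C3 would approach the methyl-bearing carbon with greater comfort than the bromine-bearing one. The forecaster expected that the bromo-bearing carbon at oxygen path would have the lower barrier. It guessed a definite figure for the gap between the two barriers.

Unless something else is named, barriers are counted from the separated molecules and given in electronic energy, in the gas phase, at ωB97M-V/def2-TZVP//B3LYP-D3(BJ)/def2-SVP. The blind forecast that the bromo-bearing carbon at oxygen path would have the lower barrier does not hold: the barrier in electronic energy above the separated molecules at ωB97M-V/def2-TZVP//B3LYP-D3(BJ)/def2-SVP in the gas phase on the bromo-bearing carbon at carbon path, 14.7 kcal/mol, is lower than that on the bromo-bearing carbon at oxygen path, 18.3 kcal/mol. As to the size of the gap, the blind forecast of 2.0 kcal/mol for the gap by which the bromo-bearing carbon at oxygen path would lie below the other, both barriers taken in electronic energy above the separated molecules at ωB97M-V/def2-TZVP//B3LYP-D3(BJ)/def2-SVP in the gas phase, came out 5.6 kcal/mol too large.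

Now let us walk up to the two saddle points, where the reacting atoms form a ring of five atoms on each path. The bond orders are of Wiberg's kind, in the IAO basis and the charges are IAO charges, at B3LYP-D3(BJ)/def2-SVP. The optimised structure of one saddle point has 2.27 Å for C3-C5 and 2.34 Å for O1-C2 at the transition state of the bromo-bearing carbon at carbon path. C3-C5 and O1-C2 are about equally far along at the transition state of the bromo-bearing carbon at carbon path. Its rival has 2.27 Å for C3-C2 and 2.33 Å for O1-C5 at the transition state of the bromo-bearing carbon at oxygen path. C3-C2 and O1-C5 are about equally far along at the transition state of the bromo-bearing carbon at oxygen path. Placing both on the reaction coordinate, the transition state is early in both paths.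

Next, the verdict on the two paths. The bromo-bearing carbon at carbon path is favoured over the bromo-bearing carbon at oxygen path, of the paths computed, and the barrier in electronic energy above the separated molecules at ωB97M-V/def2-TZVP//B3LYP-D3(BJ)/def2-SVP in the gas phase of the bromo-bearing carbon at oxygen path lies 3.6 kcal/mol above that of the bromo-bearing carbon at carbon path.

What sets the two saddle points apart? Begin with the atoms of the nitrile oxide: the two paths are about the same in the charge on C3 and the charge on O1, all at the transition state. The alkyne carbons are the place to look next. In the calculation they carry a charge of -0.24 e on C5 at the transition state of the bromo-bearing carbon at carbon path and a charge of 0.01 e on C2. On the rival path the same two atoms carry a charge of -0.17 e on C5 at the transition state of the bromo-bearing carbon at oxygen path and a charge of -0.08 e on C2.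

Now look at the two ends of the paths, the products. The reaction energy in electronic energy between the separate, relaxed molecules of the two sides at ωB97M-V/def2-TZVP//B3LYP-D3(BJ)/def2-SVP in the gas phase on the bromo-bearing carbon at carbon path, -88.7 kcal/mol, is lower than that on the bromo-bearing carbon at oxygen path, -85.2 kcal/mol. Finally, a second pair of barriers stands beside the ones we began with: the barrier in electronic energy above the separated molecules at B3LYP-D3(BJ)/def2-SVP in the gas phase on the bromo-bearing carbon at oxygen path, 14.3 kcal/mol, is higher than that on the bromo-bearing carbon at carbon path, 10.5 kcal/mol.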